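The step as drawn is `C[C:5](C)([S@@+:1](c1ccc(Cl)cc1)[CH2-:8])[CH3:2]>>Clc1ccc([S:1][CH3:8])cc1.C[C:5](C)=[CH2:2]`. Sulfur S1 carries a formal plus charge and three groups: a chlorophenyl ring with the chlorine para to sulfur, the methylene carbon C8 with a formal minus charge, and a tert-butyl group bonded through C5. C5 holds two methyl groups and C2, which is itself a methyl carbon, and H2 is one of the hydrogens on C2. C2 and C8 are linked through C5 and S1. Reading across the arrow, one bond forms, H2-C8, and two break, H2-C2 and C5-S1. C2-C5 rises to a double bond. What leaves is the sulfide `CSc1ccc(Cl)cc1` and the alkene `C=C(C)C`.

As drawn, from left to right, this step is an alpha',beta elimination of a free sulfonium ylide over five centres, the ylide carbon taking the beta hydrogen, giving an alkene and a sulfide.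

The saddle point and the minima on both sides were optimised at B3LYP-D3(BJ)/def2-SVP, and every other level here is a single point on those structures. What I want from the calculation is plain. How high is the barrier for this step, how much energy separates the two sides, and how far does each number differ from level to level?

Now for the energies: energies are given in electronic energy at B3LYP-D3(BJ)/def2-SVP in the gas phase and a barrier is counted from the reactant at its lowest located minimum, unless something else is named. At the level of the structures themselves, the calculation gives a 9.4 kcal/mol barrier at B3LYP-D3(BJ)/def2-SVP in the gas phase, in electronic energy, above the reactant at its lowest located minimum. Between the two sides stands a reaction energy of -32.9 kcal/mol at B3LYP-D3(BJ)/def2-SVP in the gas phase, in electronic energy, between the separate, relaxed molecules of the two sides.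

The next level on my list changes the basis set alone. A single point there returns an 11.0 kcal/mol barrier at B3LYP-D3(BJ)/6-31G(d)//B3LYP-D3(BJ)/def2-SVP in the gas phase, in electronic energy, above the reactant at its lowest located minimum. For the two sides of the arrow it returns a reaction energy of -34.6 kcal/mol at B3LYP-D3(BJ)/6-31G(d)//B3LYP-D3(BJ)/def2-SVP in the gas phase, in electronic energy, between the separate, relaxed molecules of the two sides. Set against the starting level, in electronic energy in the gas phase, the change from B3LYP-D3(BJ)/def2-SVP to B3LYP-D3(BJ)/6-31G(d)//B3LYP-D3(BJ)/def2-SVP raises the barrier, counted from the reactant at its lowest located minimum, by 1.6 kcal/mol.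

The last level differs in both functional and basis set. Its single point comes out at a 19.1 kcal/mol barrier at ωB97M-V/def2-TZVP//B3LYP-D3(BJ)/def2-SVP in the gas phase, in electronic energy, above the reactant at its lowest located minimum. The two sides of the arrow stand at a reaction energy of -30.0 kcal/mol at ωB97M-V/def2-TZVP//B3LYP-D3(BJ)/def2-SVP in the gas phase, in electronic energy, between the separate, relaxed molecules of the two sides. Set against the starting level once again, in electronic energy in the gas phase, the change from B3LYP-D3(BJ)/def2-SVP to ωB97M-V/def2-TZVP//B3LYP-D3(BJ)/def2-SVP raises the barrier, counted from the reactant at its lowest located minimum, by 9.7 kcal/mol.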